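Start with the two alkynes as drawn: `[CH:9]#[C:1]CCOC` for the methoxymethyl member and `[CH:9]#[C:1]Cc1ccoc1` for the 3-furyl member. Which groups sit on the reacting atoms? C9 carries a hydrogen in both, and C1 carries a methylene group in both. Past that methylene you see the change: a second methylene, an ether oxygen and a methyl group in the methoxymethyl member, a furan ring in the 3-furyl member.

Both alkynes meet the same partner, `[CH2-][N+]#Cc1ccc(F)cc1`. Here is one reaction in full: `Fc1ccc([C:5]#[N+:7][CH2-:6])cc1.COCC[C:1]#[CH:9]>>COCC[C:1]1=[CH:9][CH2:6][N:7]=[C:5]1c1ccc(F)cc1`. C5-C1 forms and C6-C9 forms. The other reaction, `Fc1ccc([C:5]#[N+:7][CH2-:6])cc1.c1cc(C[C:1]#[CH:9])co1>>Fc1ccc([C:5]2=[N:7][CH2:6][CH:9]=[C:1]2Cc2ccoc2)cc1`, makes the same two bonds. Each product carries a new five-membered ring.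

What would you guess from the structures alone? The forecaster reasoned that neither the furan ring nor the ether oxygen was in conjugation with the triple bond. It thought each group would exert a weak inductive pull through the saturated carbons. The arm of the 3-furyl member should pull slightly harder through its single spacer, and that should lower the acceptor orbital of the alkyne a touch. The forecaster concluded that the two barriers would come out about the same, with a small gap leaning toward the 3-furyl member.

The level is ωB97M-V/def2-TZVP//B3LYP-D3(BJ)/def2-SVP in the gas phase, the energies are given in electronic energy and a barrier is counted from the separated molecules, unless something else is named. The blind forecast that the two barriers would come out about the same does not hold: the barrier in electronic energy above the separated molecules at ωB97M-V/def2-TZVP//B3LYP-D3(BJ)/def2-SVP in the gas phase for the methoxymethyl member, 9.5 kcal/mol, is higher than that for the 3-furyl member, 7.2 kcal/mol. How far apart are the two? The barrier in electronic energy above the separated molecules at ωB97M-V/def2-TZVP//B3LYP-D3(BJ)/def2-SVP in the gas phase of the 3-furyl member lies 2.3 kcal/mol below that of the methoxymethyl member. The blind forecast of 0.5 kcal/mol for the gap between the two barriers in electronic energy above the separated molecules at ωB97M-V/def2-TZVP//B3LYP-D3(BJ)/def2-SVP in the gas phase came out 1.8 kcal/mol too small.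

Now the transition states. The change stands beyond C1, and the bond to ask about is C5-C1. What do you find there? C5-C1 at the transition state of the 3-furyl member, 2.42 Å, is shorter than that bond at the transition state of the methoxymethyl member, 2.46 Å. And inside each member, how do the two new bonds compare? C5-C1 at the transition state of the methoxymethyl member, 2.46 Å, and C6-C9, 2.46 Å, are about the same. C6-C9 at the transition state of the 3-furyl member, 2.49 Å, is longer than C5-C1, 2.42 Å.

For the rest you need one convention: the bond orders are of Wiberg's kind, in the IAO basis and the charges are IAO charges, at B3LYP-D3(BJ)/def2-SVP. What do the two transition states share? The two members are about the same in the C6-C9 distance, the charge on C5, the charge on C6, the charge on C1 and the charge on C9, all at the transition state. How far along is each new bond? C6-C9 and C5-C1 are about equally far along at the transition state of the methoxymethyl member, and at the transition state of the 3-furyl member, C6-C9 and C5-C1 are about equally far along. Where on the path do they stand? The transition state is early in both members.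

Where does the step end? The reaction energy in electronic energy between the separate, relaxed molecules of the two sides at ωB97M-V/def2-TZVP//B3LYP-D3(BJ)/def2-SVP in the gas phase for the 3-furyl member, -94.8 kcal/mol, is lower than that for the methoxymethyl member, -93.0 kcal/mol. Finally, the barrier in electronic energy above the separated molecules at B3LYP-D3(BJ)/def2-SVP in the gas phase for the methoxymethyl member, 6.2 kcal/mol, is higher than that for the 3-furyl member, 3.7 kcal/mol.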